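`CC[C:3](=[O:9])/[C:6](C(F)(F)F)=[C:2](/C)[O:1][C:5](C)=O>>CC/[C:3]([O:9][C:5](C)=O)=[C:6](\C(F)(F)F)[C:2](C)=[O:1]`

`CC[C:3](=[O:9])/[C:6](c1ccoc1)=[C:2](/C)[O:1][C:5](C)=O>>CC/[C:3]([O:9][C:5](C)=O)=[C:6](\c1ccoc1)[C:2](C)=[O:1]`

The two reactions drawn here belong to one class: read from left to right, each is a 1,5-shift of an acyl group between the two oxygens of an enol ester of a 1,3-dicarbonyl compound.

What stays the same in both reactions is the chain and the acetyl group on it. Each reactant has a ketone at one end: C3 carries an ethyl group and a double bond to O9. C3 is joined to C6, and C6 has a double bond to C2. C2 carries a methyl group and O1, and O1 carries the acetyl group through its carbonyl carbon, C5. In the trifluoromethyl member and the 3-furyl member alike, O9-C5 forms and O1-C5 breaks. Along the chain, C3-C6 rises to a double bond, C2-O1 rises to a double bond, O9-C3 drops to a single bond and C6-C2 drops to a single bond.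

The one group that differs stands on C6: the trifluoromethyl member has a trifluoromethyl group there, and the 3-furyl member has a 3-furyl group. That furan ring has five atoms, one of them oxygen. C6 is the middle atom of the chain from O9 to O1, two bonds from each of these oxygens, and it makes or breaks no bond to C5.

In each product, C3 carries the ethyl group and O9, with the acetyl group on O9. C2 is a ketone carbon, with its methyl group and a double bond to O1.

The two barriers have the same kind of zero: the reactant at its lowest located minimum; a gap is called only where it is larger than 1.0 kcal/mol; both media use one set of geometries, optimised in the gas phase; electronic energy and the level B3LYP-D3(BJ)/def2-SVP apply to every barrier here.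

In the gas phase, the trifluoromethyl member has a barrier of 10.1 kcal/mol and the 3-furyl member one of 12.2 kcal/mol, a gap of 2.1 kcal/mol with the trifluoromethyl member as the lower.

In a conductor-like polarizable continuum model of acetonitrile the calculation gives 10.4 kcal/mol for the trifluoromethyl member and 12.3 kcal/mol for the 3-furyl member; the trifluoromethyl member's is the lower by 1.9 kcal/mol.

Between the gas phase and the conductor-like model of acetonitrile the two barriers move by +0.3 kcal/mol (the trifluoromethyl member) and +0.1 kcal/mol (the 3-furyl member); taken as the 3-furyl member's barrier less the trifluoromethyl member's, the gap is +2.1 kcal/mol in the gas phase and +1.9 kcal/mol in the conductor-like model of acetonitrile, a move of 0.2 kcal/mol.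

For the 311 pairs counted in this class, which 235 reactions make up, the median size of a barrier's move is 0.5 kcal/mol, that of a gap's move 0.3 kcal/mol; 0.8 kcal/mol or less is the move of eight gaps in ten; 175 of the pairs have a gap that is called in the gas phase: in the conductor-like model of acetonitrile the order is kept in 149 of these, turned round in none and too close to call in 26; this pair is among those counted.

When a further pair of the class is taken up, take the gap in the gas phase as the estimate of the gap in the conductor-like model of acetonitrile, usually to within 0.8 kcal/mol; a barrier by itself moves by 0.5 kcal/mol in the median, more than a gap (0.3 kcal/mol) but less than twice as far; none of these numbers says how accurate the continuum model is.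

The gap of this pair moves by 0.2 kcal/mol, which lies within the 0.8 kcal/mol that covers eight cases of ten; the order of the two holds, with the trifluoromethyl member the lower in the gas phase as in the conductor-like model of acetonitrile.

How often such an estimate holds was counted on some computed cases of the class; for further cases it may hold less often.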